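`CN(C[CH2:4][N:5]([CH2:7][C@H]1CCCN(C1)C1Cc2ccccc2C1)[C:1](=[O:6])[C@:3]1([CH2:2]Cc2c(c(C)c(c(c2C)O)C)O1)C)C`

I start with the rings. A benzene ring is fused to an oxygen-bearing ring, and together they make a chroman. The benzene ring carries methyl groups and a hydroxyl. In the oxygen ring, C3 is bonded to the ring oxygen, to C2, to a methyl and to the amide carbon C1. A piperidine ring sits apart from the chroman, and a ring carbon of it is bonded to C7. The piperidine nitrogen is bonded to the saturated ring of an indane, a benzene ring fused to a carbocycle. N5 joins these parts, and it holds C1, C4 and C7. C4 begins a dimethylaminoethyl arm.

`CN(C[CH2:4][N:5]([CH2:7][C@H]1CCCN(C1)C1Cc2ccccc2C1)[C:1](=[O:6])[C@:3]1([CH2:2]Cc2c(c(C)c(c(c2C)O)C)O1)C)C`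

I read the moving part as C1-N5. The motion is a rotation around the carbon-nitrogen bond of a tertiary amide. I will track C4 and C7 as my markers. Behind the energies and geometries stands the neural network potential OrbMol v2. A forecaster went first, with the drawing, the type of step and a note on the start, and no number.

The forecaster took C1-N5 as partly double, with the nitrogen lone pair spread into the carbonyl. Turning the bond broke that overlap, it reasoned, so N5 had to pucker at the saddle point and the axis had to stretch. It began from the barrier of a simple dialkyl amide and then weighed C3, a fully substituted ring carbon. The group on N5 facing C3 clashed with it, the forecaster judged, which strained the starting form and weakened its overlap more than it strained the saddle point. That pushed the estimate down by a modest amount. The ring oxygen on C3 pulled on the carbonyl and offset only part of this, it thought. It saw no hydrogen bond from the folding arms that could alter the barrier, and it set the distant phenol aside.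

Now the calculation. C4 and C7 trade places: C4 is on the side of O6 in the starting form, C7 in the final form. I follow the torsions first. The dihedral angle O6-C1-N5-C4 moves from about 10° in the starting form to 107° at the top of the barrier and to about 175° in the final form. At the top of the barrier the torsion O6-C1-N5-C7 comes to -115°; it is about 180° in the starting form and about -5° in the final form. Then I take the axis. In the starting form C1-N5 is 1.36 Å, at the top of the barrier 1.42 Å, in the final form 1.36 Å. The forecast of 1.44 Å for the axis at the saddle point turned out 0.02 Å too long. I turn to the atoms on N5. At the top of the barrier the total of the bond angles around N5 comes to about 345°; it is 360° in the starting form and 360° in the final form. At the top of the barrier both groups on N5 lean away from O6, one on each face of the carbonyl plane. I check the other side of C1. C1-C3 runs from 1.54 Å in the starting form to 1.54 Å at the top of the barrier and to 1.55 Å in the final form. C3-C1 turns as well on the way, and the dihedral angle C2-C3-C1-O6 moves from about 100° through 71° at the top of the barrier to about 15°. Only one of the two ways over the top was followed.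

I come to the energies. The zero is the first minimum, with gas-phase electronic energy, if nothing else is said. The computation gives a barrier of 15.9 kcal/mol in electronic energy. A single initial conformer lies behind the barrier. I also get 14.9 kcal/mol as the free energy of activation at 298 K and one atmosphere (Grimme's treatment of low modes). OrbMol v2 mimics ωB97M-V/def2-TZVPD. On the barrier in electronic energy the forecaster gave 13.0 kcal/mol, which is 2.9 kcal/mol too low. The end lies at 0.6 kcal/mol in electronic energy against the start, which counts as level. In free energy at 298 K the end lies at 0.9 kcal/mol against the start.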